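`C[Si](C)(C)C[CH2:4][C:9][O:5]C`

Start with what sits where. C9 is the carbene carbon: as drawn it has just two neighbours, O5 of the methoxy group and C4. C4 next door is a saturated carbon with two hydrogens, one of them H4, and a methylene group as its other substituent. That methylene group carries the trimethylsilyl group, so the silicon sits two bonds away from C4. C9 bears no hydrogen yet.

Drawn in full, with labels on the reacting atoms, the step is `C[Si](C)(C)C[CH2:4][C:9][O:5]C>>C[Si](C)(C)C/[CH:4]=[CH:9]\[O:5]C`.

The step drawn here, read from left to right, is a 1,2-shift of hydrogen in a singlet carbene.

Reading the two sides against each other, H4 is the atom that moves, across to the neighbouring carbon. H4-C9 forms and H4-C4 breaks, and C4-C9 rises to a double bond. On the right, C9 carries the former H4 and the methoxy group, and C4 keeps one hydrogen and the methylene group. The drawing puts the methoxy group and the methylene group on the same side of that double bond. The methoxy group stays on C9 in both drawings, and the trimethylsilyl group stays on its methylene carbon.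

Before any numbers, two conventions. Unless something else is named, an energy here is an electronic energy at B3LYP-D3(BJ)/def2-SVP in the gas phase, and a barrier is counted from the minimum at the reactant end of the path. Bond orders are Wiberg bond orders in the IAO basis.

Anyone planning around this carbene wants one number at the start: how high is the barrier for moving H4 from C4 to C9?

The calculation finds a barrier in electronic energy above the minimum at the reactant end of the path at B3LYP-D3(BJ)/def2-SVP in the gas phase that comes to 18.4 kcal/mol. Beside it stands a barrier in electronic energy above the minimum at the reactant end of the path at ωB97M-V/def2-TZVP//B3LYP-D3(BJ)/def2-SVP in the gas phase that comes to 19.1 kcal/mol.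

Where on the way does the transition state lie?

The transition state lies at 54% of the stretch of the path in which the bonds change.

How far have the two bonds to H4 changed at that transition state, taken as a pair?

The two forming and breaking bonds have made 50% of their change in bond order at the transition state, on average: by that measure (under 40% early, over 60% late) it is central; where it lies on the way, in per cent of the stretch, is another measure.

The atoms to look at there are H4, C4 and C9: at 54% of the stretch of the path in which the bonds change the electronic energy at B3LYP-D3(BJ)/def2-SVP in the gas phase is 18.4 kcal/mol above the minimum at the reactant end of the path, with H4-C9 at 1.32 Å (bond order 0.46), H4-C4 at 1.34 Å (0.44).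

The path has a single stage.

Now H4-C9 and H4-C4 once more: at 92% of the stretch of the path in which the bonds change the electronic energy at B3LYP-D3(BJ)/def2-SVP in the gas phase is 3.2 kcal/mol below the minimum at the reactant end of the path, with H4-C9 at 1.14 Å (bond order 0.86), H4-C4 at 1.74 Å (0.07).

At 92% of that stretch the path is not yet at its end: the energy there lies 39.6 kcal/mol above the minimum at the product end of the path. The whole step has a reaction energy in electronic energy between the minima at the two ends of the path at B3LYP-D3(BJ)/def2-SVP in the gas phase that comes to -42.8 kcal/mol.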